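`COC(=O)[C:5](C)=[N+:1]=[N-:7].C[C:6]#[C:8]C(F)(F)F`

I start with the ring of atoms in which the bonds change. It has five members: C5, N1, N7, C8 and C6. Here is the step as drawn: `COC(=O)[C:5](C)=[N+:1]=[N-:7].C[C:6]#[C:8]C(F)(F)F>>COC(=O)[C@@:5]1(C)[N:1]=[N:7][C:8](C(F)(F)F)=[C:6]1C`

As drawn, from left to right, this step is a 1,3-dipolar cycloaddition of a diazo compound to an alkyne.

I read the left side now. In the diazo compound, C5 carries a methyl group and an ester group. C5 is doubly bonded to N1, and N1 is doubly bonded to N7. N1 stands in the middle of that chain, and N7 is its terminal atom. In the alkyne, C6 and C8 are joined by a triple bond. C6 carries a methyl group. C8 carries the trifluoromethyl group.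

I read the right side next. C5 is a ring atom with four neighbours: the methyl group, the ester group, N1 and C6. Two bonds form: C5-C6 and N7-C8. The ring closes through C5-C6 on one side and N7-C8 on the other. C5-N1 drops to a single bond. C6-C8 is triple on the left and double on the right. C8 keeps its trifluoromethyl group, and C6 keeps its methyl group. The ester group stays on C5.

I fix my terms now. The setting, unless another is named: electronic energy, B3LYP-D3(BJ)/def2-SVP, the gas phase, with a barrier measured from the complex of the two partners. By bond order is meant the Wiberg bond order in the IAO basis, by charge the IAO charge.

I look at the atoms of the two new bonds, C5 with C6 and N7 with C8. The point at 4% of the stretch of the path in which the bonds change has an electronic energy at B3LYP-D3(BJ)/def2-SVP in the gas phase of 14.2 kcal/mol above the complex of the two partners, with 2.67 Å for C5-C6 (bond order 0.06), 2.52 Å for N7-C8 (0.06).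

Where does the transition state lie? The transition state lies at 36% of the stretch of the path in which the bonds change. There the carbonyl group on C5 is s-trans: its oxygen is on the side of its bond to C5 away from the double bond C5-N1.

How high is the transition state? The calculation finds a barrier that comes to 21.4 kcal/mol above the complex of the two partners, in electronic energy at B3LYP-D3(BJ)/def2-SVP in the gas phase. Beside it stands a barrier that comes to 22.5 kcal/mol above the complex of the two partners, in electronic energy at ωB97M-V/def2-TZVP//B3LYP-D3(BJ)/def2-SVP in the gas phase.

How far have the two forming bonds come at the transition state? The two forming bonds have made 27% of their change in bond order at the transition state, on average: by that measure (under 40% early, over 60% late) it is early; where it lies on the way, in per cent of the stretch, is another measure.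

The path has a single stage.

I look again at C5-C6 and N7-C8. The point at 49% of the stretch of the path in which the bonds change has an electronic energy at B3LYP-D3(BJ)/def2-SVP in the gas phase of 18.6 kcal/mol above the complex of the two partners, with 2.13 Å for C5-C6 (bond order 0.47), 2.05 Å for N7-C8 (0.46).

The path goes on beyond the point at 49% of that stretch: the energy there is still 56.4 kcal/mol above the minimum at the product end of the path.

The step comes out with a reaction energy of -37.8 kcal/mol between the minima at the two ends of the path, in electronic energy at B3LYP-D3(BJ)/def2-SVP in the gas phase.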